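In the step `c1(c(ccc2[C@@H]3[C@@H](CCc2[c:7]1)[C@H]1[C@@](C)([C@H](CC1)O)CC3)=O)OC[CH:1]=[CH2:9]>>[CH:1]1COc2[c:7]([CH2:9]1)c1CC[C@@H]3[C@H](CC[C@]4(C)[C@@H](O)CC[C@@H]34)c1ccc2=O`, C7 is a ring carbon that carries no hydrogen and bears the unpaired electron. Its neighbours are a ring-fusion carbon and the ring carbon bearing the ether oxygen of the allyl group. The carbonyl carbon sits next to that oxygen-bearing carbon. C1 and C9 are the alkene carbons of the allyl group: C1 is joined to the methylene on oxygen, and C9 is the terminal carbon. C9-C7 forms, and C9-C1 becomes a single bond, and the product carries the unpaired electron on C1. As drawn, the step is an attack of an aryl radical on an allyl group that makes a six-membered ring.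

The forecaster pictured C7 as a very reactive sigma radical. The forecaster reasoned that a strong sigma bond would replace a pi bond, making the addition strongly exothermic. The transition state should therefore be early, with a long forming bond. The forecaster judged the short tether to be the main cost. The allyl chain would have to twist, and the ether oxygen would have to give up some conjugation with the ring. The barrier should also include the price of folding the reactant.

The next question is the geometry of the transition state. The optimised structure has C9-C7 measuring 2.27 Å in the transition structure. The guess of 2.28 Å for C9-C7 came out 0.01 Å too long. For the alkene bond of the reactant, the three structures show C9-C1 measuring 1.32 Å at the path's reactant end, a C9-C1 distance of 1.35 Å at the saddle point and a C9-C1 distance of 1.48 Å at the end of the path. The closed ring has a C9-C7 length of 1.53 Å at the product end.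

For the energies, counting starts at the minimum at the start of the path, with gas-phase electronic energy. The energies and structures were obtained with a neural network potential named OrbMol v2. This step has an 8.7 kcal/mol barrier. Concerning the height of the climb, the blind guess of 8.5 kcal/mol for the barrier lay 0.2 kcal/mol too low. The overall balance of the step is a reaction energy of -24.0 kcal/mol, between the path's two minima. The path began from a single starting conformer. The potential was trained to match ωB97M-V with def2-TZVPD.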